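Let us start with what the two drawings show. The small partner, `[NH:6]=[CH2:7]`, is a bare imine: N6 carries one hydrogen and is doubly bonded to the methylene carbon C7, and there is no other group on either atom. The other partner, `C=N[CH:5]=O`, has a formyl carbon C5 that bears the hydrogen H5, a carbonyl oxygen, and a nitrogen that is itself doubly bonded to a terminal methylene group. The product is `C=N[C:5](=O)[NH:6][CH3:7]`.

Now we read the bookkeeping off these structures. C5-H5 breaks. N6-C5 forms, which puts the imine nitrogen on the carbonyl carbon. C7-H5 forms, which turns the methylene end into a methyl group. C7-N6 drops to a single bond. The carbonyl oxygen and the methylene-imine arm on C5 are drawn the same on both sides of the arrow. At the saddle point the reacting atoms H5, C5, N6 and C7 form a ring of four atoms.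

The geometries of the saddle point and of the minima on both sides come from one optimisation, at B3LYP-D3(BJ)/def2-SVP in the gas phase; the other levels are single points on those geometries. What do we want to know? How high is the barrier for passing H5 across this ring, and what does each of the other levels say about it? What part does the dispersion term play?

Before any energy goes on the board we fix our convention: unless something else is named, an energy here is an electronic energy at B3LYP-D3(BJ)/def2-SVP in the gas phase, and a barrier is counted from the separated molecules.

For the step itself we write down that on the geometries optimised at B3LYP-D3(BJ)/def2-SVP, the saddle point's and those of the minima on both sides, the barrier in electronic energy above the separated molecules in the gas phase comes to 52.9 kcal/mol at B3LYP-D3(BJ)/def2-SVP, 56.5 kcal/mol at B3LYP/def2-SVP, 56.1 kcal/mol at M06-2X/def2-TZVP and 56.8 kcal/mol at ωB97M-V/def2-TZVP.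

Next we take the dispersion term by itself: at B3LYP-D3(BJ)/def2-SVP, in electronic energy, the D3(BJ) dispersion term lowers the barrier, counted from the separated molecules, by 3.5 kcal/mol.

Then we set the two remaining levels against the one that supplied the geometries, keeping the order used above. For the first of them, going from B3LYP-D3(BJ)/def2-SVP to M06-2X/def2-TZVP//B3LYP-D3(BJ)/def2-SVP, in electronic energy in the gas phase, raises the barrier, counted from the separated molecules, by 3.2 kcal/mol.

For the second, going from B3LYP-D3(BJ)/def2-SVP to ωB97M-V/def2-TZVP//B3LYP-D3(BJ)/def2-SVP, in electronic energy in the gas phase, raises the barrier, counted from the separated molecules, by 3.9 kcal/mol.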